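Which bonds have to be made and which lost, and between which labelled atoms? Read them off the reaction as drawn: `C/[CH:2]=[N+:1](/C)[O-:7].N#CC[N:4]=[CH2:9]>>C[C@@H:2]1[N:1](C)[O:7][CH2:9][N:4]1CC#N`. As drawn, from left to right, this step is a 1,3-dipolar cycloaddition of a nitrone to an imine.

Two bonds form, C2-N4 and O7-C9. C2-N1 drops to a single bond, and N4-C9 drops to a single bond.

Now take the molecules one at a time. What does the nitrone offer you? A chain of three atoms: C2, N1 and O7. C2 is double-bonded to N1 and carries a methyl group and one hydrogen. N1 carries a second methyl group and the formal positive charge. O7 is bonded to N1 alone and carries the formal negative charge. The two ends of that chain, C2 and O7, are the atoms that take up the new bonds.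

And the imine? Its double bond joins N4 to C9. C9 is a methylene end with two hydrogens. N4 carries a cyanomethyl group, and the cyano group is the same on both sides of the arrow.

Follow the labels and you see the pairing: the carbon end of the nitrone, C2, bonds to the imine nitrogen, N4, and the oxygen end, O7, bonds to the methylene carbon, C9.

What comes out? A saturated ring of five atoms, in the sequence C2, N1, O7, C9, N4. C2 now bears two ring nitrogens beside its methyl group and hydrogen, and it is a stereocentre as drawn. C9 stands as a ring methylene between O7 and N4. Both nitrogens and the oxygen of the ring are neutral in the product as drawn.

Barriers from the separated molecules, in electronic energy, in the gas phase, on geometries optimised at B3LYP-D3(BJ)/def2-SVP. 3.6 kcal/mol at B3LYP-D3(BJ)/def2-SVP, 7.4 kcal/mol at ωB97M-V/def2-TZVP: this step's barrier moves by +3.8 kcal/mol between the two. Of its class 56 steps are computed alike: for them that move has a median of +3.3 kcal/mol, and eight of ten lie between +2.1 kcal/mol and +4.5 kcal/mol: this step lies inside that span. Add the class's median to a barrier at B3LYP-D3(BJ)/def2-SVP: in eight of ten or more of these steps the sum lay within 1.2 kcal/mol of the barrier at ωB97M-V/def2-TZVP; on a next step of the class allow for as much. This step's own sum, 6.9 kcal/mol, misses its barrier at ωB97M-V/def2-TZVP by 0.5 kcal/mol: within the allowance; without the median added the miss is 3.8 kcal/mol; this step is one of the 56 steps counted.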